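The labelled reaction `c1(ccc(cc1)/C(=N\OCC)C1CCN(C2(C)CCN(C(c3c(C)[c:4]c(OC[CH:9]=[CH2:6])nc3C)=O)CC2)CC1)Br>>N1(CCC(/C(c2ccc(Br)cc2)=N/OCC)CC1)C1(CCN(CC1)C(=O)c1c([c:4]2c(OC[C@@H:9]2[CH2:6])nc1C)C)C` places an allyloxy group beside the reacting ring carbon. C4 carries no substituent and bears the unpaired electron as drawn. One neighbour of C4 carries the oxygen of the allyloxy group, and the other carries a methyl group. In the allyl chain, C9 is the internal alkene carbon and C6 the terminal methylene carbon. The C9-C4 bond forms and C6-C9 falls to a single bond, leaving a methylene radical at C6. The product has a new five-membered ring holding one oxygen, fused to the ring with the nitrogen. The drawing shows a closure of a five-membered ring by an aryl radical at an allyl group.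

The forecaster reasoned that high s character in the radical orbital should make the radical very reactive. It expected a strong new carbon-carbon bond and a strongly exothermic step. The forecaster judged that the electronic barrier should be low. It expected freezing the rotations of the allyl chain to add an entropy cost to the free energy barrier. The forecaster assumed that the reactant would be folded toward the ring, so that this cost should stay limited. The forecaster pictured an early transition state with a long forming bond. It thought that the demands of closing the five-membered ring would pull that bond in somewhat.

Turning to the calculation, gas-phase free energy (low modes treated after Grimme, 1 atm and 298 K) is meant, measured from the reactant-side minimum. The neural network potential OrbMol v2 gave both energies and geometries. The optimised transition state has C9-C4 at 2.33 Å in the transition structure. The guess of 2.25 Å for C9-C4 lay 0.08 Å too short. The alkene bond shows C6-C9 measuring 1.32 Å at the path's start, set beside a C6-C9 distance of 1.34 Å in the transition state. Ring closure gives C9-C4 at 1.51 Å at the product end, alongside a C6-C9 distance of 1.48 Å at the product end. How high is the step? The calculation yields a barrier that comes to 3.3 kcal/mol. The blind forecast of 6.0 kcal/mol for the barrier turned out 2.7 kcal/mol too high. The balance of the step is a reaction energy that comes to -34.6 kcal/mol between the path's two minima. One initial conformer lies behind the barrier. The potential aims to copy ωB97M-V in def2-TZVPD.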